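How far has each new bond come at the saddle point of this step, and what does reaching that point cost? The reaction as drawn is `C1CC[CH:1]=[N+:3]([O-:8])C1.CCC[C:9]#[N:7]>>CCC[C:9]1=[N:7][C@@H:1]2CCCC[N:3]2[O:8]1`. The step drawn here, read from left to right, is a 1,3-dipolar cycloaddition of a nitrone to a cyano group. Partner A is `[O-:8][N+:3]1=[CH:1]CCCC1`, which bears C1, N3 and O8, and partner B is `CCC[C:9]#[N:7]`, which bears N7 and C9. Partner A is a six-membered ring in which C1 carries one hydrogen and a double bond to N3; N3 bears a formal positive charge and holds O8, which bears a formal negative charge. Partner B has a chain of three carbons on C9, and C9 is triple-bonded to N7. Across the arrow, C1 becomes attached to N7 and O8 to C9. Two bonds form, C1-N7 and O8-C9. C1-N3 drops to a single bond, and N7-C9 drops to a double bond. The product carries a new five-membered ring fused to the six-membered one. How far has each forming bond travelled at the saddle point? Which partner gives electrons to the other? What does it cost to bend each partner into shape?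

At the saddle point the reacting atoms form a ring of five atoms, and the optimised structure has lengths of 2.07 Å for C1-N7 and 1.87 Å for O8-C9 at the transition state. For comparison, the product has a C1-N7 distance of 1.47 Å at the product end of the path and an O8-C9 distance of 1.38 Å. The mode that carries the structure across has a single imaginary frequency of 408i cm-1. The bond orders are of Wiberg's kind, in the IAO basis and the charges are IAO charges, at B3LYP-D3(BJ)/def2-SVP. In these terms, the bond order of C1-N7 at the transition state, 0.37, is smaller than that of O8-C9, 0.44. Among the bonds already present stand C1-N3 with a bond order of 1.38 at the transition state, N7-C9 with a bond order of 2.41 and O8-N3 with a bond order of 1.11. How do the two forming bonds compare in progress? O8-C9 and C1-N7 are about equally far along at the transition state, and the two forming bonds have made 40% of their change in bond order on average at the transition state. Where does this point lie on the path? This is a central transition state, and along the path the bonds change in one stage.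

Now the direction of electron flow. In the calculation, partner A has given up 0.10 e of charge at the transition state, and partner B has taken up 0.10 e of charge at the transition state. The frontier orbitals offer two possible pairings, and the gap from the HOMO of partner A to the LUMO of partner B at B3LYP-D3(BJ)/def2-SVP, 6.3 eV, is smaller than the gap from the HOMO of partner B to the LUMO of partner A at B3LYP-D3(BJ)/def2-SVP, 8.4 eV. On the atoms themselves, O8 shows -0.55 e on O8 at the reactant end of the path beside -0.45 e on O8 at the transition state. N7 shows -0.27 e on N7 at the reactant end of the path beside -0.37 e on N7 at the transition state.

The remaining questions concern energy. The level is ωB97M-V/def2-TZVP//B3LYP-D3(BJ)/def2-SVP in the gas phase, the energies are given in free energy (low modes after Grimme, 1 M) and a barrier is counted from the complex of the two partners, unless something else is named. For the bending of each partner into shape, the electronic distortion energy of partner A at B3LYP-D3(BJ)/def2-SVP in the gas phase, 18.7 kcal/mol, is larger than that of partner B, 10.5 kcal/mol. The calculation also finds an electronic interaction energy of -23.8 kcal/mol between the two distorted partners at the transition state at B3LYP-D3(BJ)/def2-SVP in the gas phase. The climb itself comes out as a barrier that comes to 19.5 kcal/mol above the complex of the two partners, in free energy (low modes after Grimme, 1 M) at ωB97M-V/def2-TZVP//B3LYP-D3(BJ)/def2-SVP in the gas phase. Where does the step end? The path closes with a -14.3 kcal/mol reaction energy between the minima at the two ends of the path, in free energy (low modes after Grimme, 1 M) at ωB97M-V/def2-TZVP//B3LYP-D3(BJ)/def2-SVP in the gas phase.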